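The drawn structures come first: `n1(-c2ccc(cc2)F)ncc2C[C@]3([C@@H](O)[C@@H](C[C:8]#[CH:9])CCC3)C=Cc12.[N+:6](=[N-:7])=[N:4]Cc1ccc(F)cc1>>[n:7]1[n:6][n:4]([c:8]([cH:9]1)C[C@H]1CCC[C@]2([C@H]1O)Cc1cnn(-c3ccc(cc3)F)c1C=C2)Cc1ccc(F)cc1`. On the left stand two partners. The substrate bears a hydroxyl group on a six-membered carbocycle, and the neighbouring ring carbon carries a methylene group joined to the alkyne. That methylene group sits on C8, and C9 is the terminal alkyne carbon with its one hydrogen. On the other side of the hydroxyl carbon, a spiro carbon joins this ring to the part of the skeleton that holds a fluorophenyl group on a ring nitrogen. In the fluorobenzyl azide, N4 carries the benzylic carbon, N6 is the central nitrogen and N7 is the terminal one. Between the two sides, C9-N7 and C8-N4 are the bonds that form. In the product, C8 and C9 belong to a triazole ring, and N4 bears the fluorobenzyl group.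

The reaction is a cycloaddition of an azide to a terminal alkyne that gives the 1,5-triazole.

The forecaster had the structures, the bonds that change, the method and what was asked, but no number. The forecaster reasoned that nothing would lower the barrier, because it judged the alkyne unactivated and the azide a simple alkyl-type one. The cost was thought to lie in bending both partners out of linearity. The forecaster expected the aromatic rings and hydroxyl group of the substrate to hold the azide through weak contacts. It reasoned that part of that contact would be lost at the transition state. The forecaster argued that this loss would add to the barrier. It reasoned that the substituted ends facing each other would add a little more. For the geometry, the forecaster expected repulsion between the benzyl group on N4 and the chain on C8 to keep that pair further apart. It reasoned that the terminal pair C9-N7 could then advance further.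

Both energies and geometries were produced by the neural network potential OrbMol v2. The potential approximates ωB97M-V/def2-TZVPD. Energies and geometries both include a correction from a small network taught on similar steps at the potential's target DFT level. The measure is gas-phase electronic energy, from the complex of the two partners.

The calculation gives the step a barrier of 24.7 kcal/mol. The blind guess of 24.0 kcal/mol for the barrier came out 0.7 kcal/mol too low. For the overall change there is an energy change of -69.5 kcal/mol, from start to end of the path. Only one starting conformer and arrangement of the partners was followed.

The bonds of the saddle point come next. GFN2-xTB yielded both the charges and the Wiberg bond orders. The alkyne unit there has C9-C8 with a bond order of 2.57 at the saddle. The azide unit has N4-N6 with a bond order of 1.47 and N6-N7 with a bond order of 2.04. Between the partners stand C9-N7 with a bond order of 0.30 and C8-N4 with a bond order of 0.23.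

The geometry remains. The triazole ring of the product has C9-N7 measuring 1.36 Å at the product end of the path and C8-N4 measuring 1.35 Å at the path's end. The optimised saddle point shows C9-N7 measuring 2.10 Å. The forecast of 2.02 Å for C9-N7 was 0.08 Å too short. The other contact appears with C8-N4 at 2.20 Å at the transition state. The forecast of 2.22 Å for C8-N4 came out 0.02 Å too long.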